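`[CH:3]#[N+:5][NH-:6].CC(=O)c1ccc([C:1]#[C:2]C)cc1`

Two bonds have to be made, C3-C2 and N6-C1, in `[CH:3]#[N+:5][NH-:6].CC(=O)c1ccc([C:1]#[C:2]C)cc1>>CC(=O)c1ccc(-[c:1]2[nH:6][n:5][cH:3][c:2]2C)cc1`. The step drawn here, read from left to right, is a 1,3-dipolar cycloaddition of a nitrile imine to an alkyne. The nitrile imine `[CH:3]#[N+:5][NH-:6]` is a chain of three heavy atoms. Its terminal carbon, C3, carries one hydrogen and is joined by a triple bond to N5. N5 bears the formal positive charge and is joined by a single bond to N6, which bears the formal negative charge and one hydrogen. C3 and N6 are the two ends of the chain, and each of them takes up one new bond, while N5 in the centre takes up none. The alkyne `C[C:2]#[C:1]c1ccc(C(C)=O)cc1` is internal, with a triple bond joining C1 to C2. C2 carries a methyl group. C1 carries a six-membered benzene ring, and that ring holds an acetyl group on the carbon para to C1, so the two alkyne carbons bear different substituents. The new ring in `CC(=O)c1ccc(-[c:1]2[nH:6][n:5][cH:3][c:2]2C)cc1` is a pyrazole of five atoms, and neither formal charge remains. In a Kekulé drawing of this ring, C3-N5 and C2-C1 each drop to a double bond. C1 now bears N6 and the aryl group, C2 bears C3 and the methyl group, and N5 carries no hydrogen. Gas phase, electronic energies, barriers from the complex of the two partners; the geometries come from B3LYP-D3(BJ)/def2-SVP. 13.7 kcal/mol at B3LYP-D3(BJ)/def2-SVP, 14.9 kcal/mol at ωB97M-V/def2-TZVP: this step's barrier moves by +1.2 kcal/mol between the two. Computed alike, 121 steps of its class show a median move of +1.7 kcal/mol; eight of ten of those steps lie between +0.7 kcal/mol and +2.5 kcal/mol: this step lies inside that span. For a next step of this class computed alike, add the class's median to its barrier at B3LYP-D3(BJ)/def2-SVP and allow 1.0 kcal/mol either way for the barrier at ωB97M-V/def2-TZVP: of the steps counted, eight of ten or more bear that out. Left as it stands, this step's 13.7 kcal/mol at B3LYP-D3(BJ)/def2-SVP lies 1.2 kcal/mol from its barrier at ωB97M-V/def2-TZVP; the sum comes to 15.4 kcal/mol with the median, 0.5 kcal/mol away: within the allowance. This step is not among the 121 steps counted.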